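Start with the ketone: `C[C:9](CC1CCC1)=[O:5]`. The carbonyl carbon C9 carries a methyl group on one side and a methylene on the other, and that methylene ties it to a cyclobutane ring. O5 is the carbonyl oxygen, drawn with a double bond to C9. Nothing else in this molecule is labelled, and no bond of the ring changes here.

The partner is a boron-nitrogen adduct: `[BH3-:7][NH3+:6]`. Boron B7 is bonded to nitrogen N6, each with three hydrogens, and the drawing puts a formal minus on boron and a formal plus on nitrogen. H7 is one of the hydrogens on B7, and H6 is one of the hydrogens on N6.

The plain question for anyone using this reagent is where those two hydrogens end up. Written out as one step, the reaction is `[BH3-:7][NH3+:6].C[C:9](CC1CCC1)=[O:5]>>[BH2:7][NH2:6].C[C@@H:9](CC1CCC1)[OH:5]`. The ketone side comes out as the alcohol `C[C@@H:9](CC1CCC1)[OH:5]`, with the former H7 bonded to C9 and the former H6 bonded to O5. In that product C9 carries four different groups: the methyl, the methylene with its ring, the former H7 and the hydroxyl oxygen. It is a stereocentre, and the drawing gives one hand of it. The boron side comes out as `[BH2:7][NH2:6]`, with two hydrogens left on B7, two left on N6 and the formal charges gone. Read as a chemist reads a reduction, the carbonyl group takes up one hydrogen at each end: carbon gets its hydrogen from boron, oxygen gets its hydrogen from nitrogen. Two bonds form in this step and two break, and no intermediate is drawn between the two sides.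

How high is this step, and how far does its barrier differ from one surrounding to another?

No structure was relaxed in a solvent: each number there rests on single points at the gas-phase geometries and is set against the gas phase; energies are electronic, at B3LYP-D3(BJ)/def2-SVP, the barrier counted from the complex of the two partners; 0.5 kcal/mol or less counts as about the same. The calculation gives this step a barrier of 13.7 kcal/mol in the gas phase. The conductor-like model raises the barrier by 3.6 kcal/mol in acetonitrile and raises it by 2.0 kcal/mol in toluene. SMD raises the barrier by 5.0 kcal/mol in acetonitrile and raises it by 2.4 kcal/mol in toluene. Between the conductor-like model and SMD the barrier differs most for acetonitrile: by 1.4 kcal/mol, SMD's being the higher. The charges are IAO charges. The named atoms are the hydrogens H7 and H6, boron B7, nitrogen N6, the carbonyl carbon C9 and the carbonyl oxygen O5: H7-C9 and H6-O5 form, B7-H7 and H6-N6 break, and C9-O5 drops to a single bond. Signs aside, the named atoms bear 0.13 e less charge at the transition state than at the reactant end of the path. Of every 100 steps computed alike whose named atoms bear over 0.10 e less charge, signs aside, at the transition state, acetonitrile in the conductor-like model lowers the barrier in 31, leaves it about the same in 36 and raises it in 33: this step is one of the 33 with the higher barrier; in SMD acetonitrile raises this step's barrier.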